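The fluoro member is drawn as `O=[C:2]=[CH:8]F.c1csc([CH:1]=[O:9])c1>>O=[C:2]1[C@H:8](F)[C@@H:1](c2cccs2)[O:9]1`, and the bromo member as `O=[C:2]=[CH:8]Br.c1csc([CH:1]=[O:9])c1>>O=[C:2]1[C@H:8](Br)[C@@H:1](c2cccs2)[O:9]1`. Read from left to right, both reactions drawn here are of one class: each is a [2+2] cycloaddition of a ketene with a carbonyl compound to a beta-lactone.

The single change from the fluoro member to the bromo member is the group on C8 of the ketene: a fluorine atom in the fluoro member, a bromine atom in the bromo member. In each ketene, C8 carries that halogen and one hydrogen and is double-bonded to C2, and C2 is double-bonded in turn to the terminal oxygen. The partner in both reactions is an aldehyde built on thiophene: a thiophene ring with, on a carbon next to sulfur, an aldehyde group whose carbon is C1 and whose oxygen is O9. Both reactions form the same two bonds: C8-C1 joins the halogen-bearing ketene carbon to the aldehyde carbon, and C2-O9 joins the central ketene carbon to the aldehyde oxygen. C8-C2 drops to a single bond, as does C1-O9. The halogen sits directly on C8, an atom that gains a bond. Each product is a beta-lactone, with a four-membered ring. The ring runs through C2, C8, C1 and O9; C2 carries the carbonyl oxygen, C8 the halogen and one hydrogen, C1 the thiophene ring and one hydrogen.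

Both levels use one set of geometries, optimised at B3LYP-D3(BJ)/def2-SVP; both members' barriers are counted from the separated molecules; every barrier below is an electronic energy in the gas phase; a gap is called only where it is larger than 1.0 kcal/mol. At B3LYP/def2-SVP the barrier is 7.8 kcal/mol for the fluoro member and 14.4 kcal/mol for the bromo member: the two lie 6.6 kcal/mol apart, and the fluoro member has the lower barrier. For the fluoro member the barrier at B3LYP-D3(BJ)/def2-SVP is 3.9 kcal/mol, for the bromo member it is 10.0 kcal/mol: the fluoro member has the lower barrier, by 6.1 kcal/mol. From B3LYP/def2-SVP to B3LYP-D3(BJ)/def2-SVP the fluoro member's barrier moves by -3.9 kcal/mol and the bromo member's by -4.4 kcal/mol: the gap (the bromo member's barrier less the fluoro member's) goes from +6.6 kcal/mol to +6.1 kcal/mol and so moves by 0.5 kcal/mol. Across 461 counted pairs of 357 reactions in this class, 5.6 kcal/mol is the median size of a barrier's move and 0.7 kcal/mol that of a gap's; eight of ten gaps move by 1.4 kcal/mol or less; counted over the 356 pairs whose gap is called at B3LYP/def2-SVP: the same order at B3LYP-D3(BJ)/def2-SVP in 318, the other order in 1, too close to call in 37; this pair is one of those counted. Turning to a further pair of the class, the gap at B3LYP-D3(BJ)/def2-SVP is estimated as the gap at B3LYP/def2-SVP, plus or minus 1.4 kcal/mol in eight cases of ten; against a gap's 0.7 kcal/mol, a barrier's own median move is 5.6 kcal/mol: twice as much or more; what is counted is what the change of level does to a pair's gap, not the error of either level. With 0.5 kcal/mol, the move of this pair's gap lies within the allowance of 1.4 kcal/mol; the fluoro member has the lower barrier at B3LYP/def2-SVP and at B3LYP-D3(BJ)/def2-SVP alike: the order holds.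

How often such an estimate holds was counted on some computed cases of the class; for further cases it may hold less often.

Outside that comparison, on the same geometries, the more reliable ωB97M-V/def2-TZVP gives barriers of 9.9 kcal/mol for the fluoro member and 17.2 kcal/mol for the bromo member.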